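The cyclobutyl member: `C1CC([CH2:2]/[CH:8]=[CH:5]\[CH:7]=[CH:10]/[CH:1]=[CH2:4])C1>>C1CC(/[CH:2]=[CH:8]/[CH:5]=[CH:7]\[CH:10]=[CH:1]/[CH3:4])C1`

The tert-butoxy member: `CC(C)(C)O[CH2:2]/[CH:8]=[CH:5]\[CH:7]=[CH:10]/[CH:1]=[CH2:4]>>CC(C)(C)O/[CH:2]=[CH:8]/[CH:5]=[CH:7]\[CH:10]=[CH:1]/[CH3:4]`

The two reactions shown share their class: either one, taken from left to right as drawn, is a [1,7]-sigmatropic hydrogen shift.

The two structures differ in one thing: the group on C2, a four-membered carbon ring bound through a ring carbon in the cyclobutyl member, and a tert-butoxy group bound through its oxygen in the tert-butoxy member. On the left-hand side of each reaction stands an open chain of seven carbons, running C2, C8, C5, C7, C10, C1, C4. C2 is a saturated carbon that carries H2, a second hydrogen and the varied group, and C4 is a methylene end. Double bonds join C8 to C5, C7 to C10 and C1 to C4. On the right-hand side stands an isomer with a methyl end at C4 that carries H2. In both reactions the H2-C4 bond is new and the H2-C2 bond is gone. C2-C8, C5-C7 and C10-C1 each rise to a double bond; C8-C5, C7-C10 and C1-C4 each drop to a single bond. The varied group stands directly on C2, an atom whose bonds change: on a saturated carbon on the left-hand side, on a doubly bonded carbon on the right-hand side. C4, the other end of the chain, lies six carbon-carbon bonds from C2.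

Reactants and products keep the structures optimised at B3LYP-D3(BJ)/def2-SVP, at whichever level their energy is computed; which member has the lower, that is the more negative, reaction energy is said only for differences above 1.0 kcal/mol; what is compared throughout is the electronic reaction energy in the gas phase; both reaction energies are defined alike: the difference between the reactant and the product, each at its lowest located minimum, with the left-hand side subtracted.

The reaction energies at B3LYP-D3(BJ)/def2-SVP are -3.4 kcal/mol (the cyclobutyl member) and -9.4 kcal/mol (the tert-butoxy member), so that the tert-butoxy member lies 6.0 kcal/mol lower.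

At ωB97M-V/def2-TZVP the reaction energy of the cyclobutyl member is -2.7 kcal/mol and that of the tert-butoxy member -7.8 kcal/mol: a difference of 5.1 kcal/mol, and the tert-butoxy member lies lower.

Run the tert-butoxy member's reaction forwards and the cyclobutyl member's backwards, on paper: the energy of that exchange is the tert-butoxy member's reaction energy less the cyclobutyl member's.

From B3LYP-D3(BJ)/def2-SVP to ωB97M-V/def2-TZVP, +0.7 kcal/mol is the shift of the cyclobutyl member's reaction energy and +1.6 kcal/mol that of the tert-butoxy member's; with its sign, the difference is -6.0 kcal/mol before and -5.1 kcal/mol after the change, 0.9 kcal/mol apart.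

The count for this class covers 164 pairs built from 66 reactions: one reaction energy shifts by 0.7 kcal/mol and a pair's difference by 1.2 kcal/mol (median sizes); in eight pairs out of ten the difference changes by 2.3 kcal/mol at most; a lower member is named at B3LYP-D3(BJ)/def2-SVP in 96 pairs; at ωB97M-V/def2-TZVP that member stays lower in 80, gives way in none, and the call is too close in 16; this pair is part of that count.

Given a further pair from this class, the difference at ωB97M-V/def2-TZVP can be put equal to the one at B3LYP-D3(BJ)/def2-SVP, a rule that is off by 2.3 kcal/mol or less eight times out of ten; of the 96 ranked pairs the ranking survives in 80; for a single reaction energy the median shift, 0.7 kcal/mol, is not above the 1.2 kcal/mol by which a difference changes; the 2.3 kcal/mol reflects how the differences scatter, not how accurate either level is.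

In this pair the difference changes by 0.9 kcal/mol, within the rule's 2.3 kcal/mol; and the tert-butoxy member keeps the lower reaction energy from B3LYP-D3(BJ)/def2-SVP to ωB97M-V/def2-TZVP.

How often such an estimate holds was counted on some computed cases of the class; for further cases it may hold less often.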